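`C1CC1[N+:2](=[CH2:9])[O-:6].CC[C:3](C)=[CH2:8]`

How high is the barrier of this step, and how much does that number depend on the level of theory?

Let us start with the ring of atoms in which the bonds change, C9, N2, O6, C8 and C3, and read it from the step as drawn: `C1CC1[N+:2](=[CH2:9])[O-:6].CC[C:3](C)=[CH2:8]>>CC[C@@:3]1(C)[CH2:9][N:2](C2CC2)[O:6][CH2:8]1`.

The step drawn here, read from left to right, is a 1,3-dipolar cycloaddition of a nitrone to an alkene.

On the left, N2 carries a positive formal charge and O6 a negative one. N2 also holds a cyclopropyl group and is joined to C9 by a double bond. In the other molecule, C8 is the methylene end of the alkene, and C3 bears a methyl and an ethyl group.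

Now compare the two sides. The new bonds are C9-C3 and O6-C8. C9-N2 drops to a single bond, and C3-C8 drops to a single bond as well. On the right, C3 has four carbon neighbours: the methyl group, the ethyl group, C8 and C9.

At the saddle point these reacting atoms form a ring of five atoms, and the transition state has the exo shape. That saddle point and the minima on both sides were optimised at B3LYP-D3(BJ)/def2-SVP. Every other level here is a single point on those geometries.

So there are three things to ask. How high is the barrier on the geometry's own level? What do the other levels give? How large is each shift?

One convention comes in here: unless something else is named, an energy here is an electronic energy at B3LYP-D3(BJ)/def2-SVP in the gas phase and a barrier is counted from the separated molecules.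

The step starts with a 12.3 kcal/mol barrier in electronic energy above the separated molecules at B3LYP-D3(BJ)/def2-SVP in the gas phase. A second basis set on the same structures brings a 17.2 kcal/mol barrier in electronic energy above the separated molecules at B3LYP-D3(BJ)/def2-TZVP//B3LYP-D3(BJ)/def2-SVP in the gas phase. A second functional, with its own basis set, brings a 16.8 kcal/mol barrier in electronic energy above the separated molecules at ωB97X-D/6-311+G(d,p)//B3LYP-D3(BJ)/def2-SVP in the gas phase.

Now the reaction energies, in the same order of levels. The whole step comes to a -27.0 kcal/mol reaction energy in electronic energy between the separate, relaxed molecules of the two sides at B3LYP-D3(BJ)/def2-SVP in the gas phase. Next stands a -20.6 kcal/mol reaction energy in electronic energy between the separate, relaxed molecules of the two sides at B3LYP-D3(BJ)/def2-TZVP//B3LYP-D3(BJ)/def2-SVP in the gas phase. The third entry is a -29.8 kcal/mol reaction energy in electronic energy between the separate, relaxed molecules of the two sides at ωB97X-D/6-311+G(d,p)//B3LYP-D3(BJ)/def2-SVP in the gas phase.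

Finally, we can set the barriers against the geometry's own level. Taking the basis set as the first comparison, from B3LYP-D3(BJ)/def2-SVP to B3LYP-D3(BJ)/def2-TZVP//B3LYP-D3(BJ)/def2-SVP the barrier, counted from the separated molecules, rises by 4.9 kcal/mol; both barriers are in electronic energy in the gas phase. For the second comparison, from B3LYP-D3(BJ)/def2-SVP to ωB97X-D/6-311+G(d,p)//B3LYP-D3(BJ)/def2-SVP the barrier, counted from the separated molecules, rises by 4.5 kcal/mol; both barriers are in electronic energy in the gas phase.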